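Let us start with what the board shows. Here is the phenyl member, `c1ccc([CH:5]=[N+:9]=[N-:3])cc1.CC[C:7]#[CH:6]>>CC[C:7]1=[CH:6][C@H:5](c2ccccc2)[N:9]=[N:3]1`, and here is the methyl member, `C[CH:5]=[N+:9]=[N-:3].CC[C:7]#[CH:6]>>CC[C:7]1=[CH:6][C@H:5](C)[N:9]=[N:3]1`. Each diazo compound has a chain of three atoms: C5, then N9, then the terminal N3. C5 carries one hydrogen and the varied group. The alkyne partner is the same in both, with C6 as its terminal carbon and C7 as the carbon bearing the ethyl group. Two bonds form, C5-C6 and N3-C7, and a five-membered ring closes through C5, C6, C7, N3 and N9. In that ring C5-N9 drops to a single bond, and C6-C7 is drawn double.

The one change is the group on C5: methyl in one member, phenyl in the other. C5 gains a bond in the step. The varied group sits directly on that atom.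

What should that do? The forecaster pictured the methyl group as a weak donor that would stay out of the way at C5. The forecaster reasoned that the phenyl ring would be conjugated with the carbon-nitrogen-nitrogen system in the free diazo compound. That conjugation would lower the energy of the separated reactant. It reasoned that the diazo carbon would rehybridize as the carbon-carbon bond formed, and that the conjugation would be largely lost at the transition state. The forecaster concluded that the phenyl group would stabilize the reactant more than the transition state. The forecaster expected the methyl member to have the lower barrier and guessed a size for the gap.

What follows is electronic energy at ωB97M-V/def2-TZVP on geometries from B3LYP-D3(BJ)/def2-SVP in the gas phase, with each barrier counted from the separated molecules, wherever nothing else is named. On the ordering, the blind forecast that the methyl member would have the lower barrier holds: the barrier in electronic energy above the separated molecules at ωB97M-V/def2-TZVP//B3LYP-D3(BJ)/def2-SVP in the gas phase for the methyl member, 14.8 kcal/mol, is lower than that for the phenyl member, 16.9 kcal/mol. Across the pair, the barrier in electronic energy above the separated molecules at ωB97M-V/def2-TZVP//B3LYP-D3(BJ)/def2-SVP in the gas phase of the phenyl member lies 2.1 kcal/mol above that of the methyl member. The blind forecast of 2.5 kcal/mol for the gap by which the methyl member would lie below the other, both barriers taken in electronic energy above the separated molecules at ωB97M-V/def2-TZVP//B3LYP-D3(BJ)/def2-SVP in the gas phase, came out 0.4 kcal/mol too large, which counts as a hit.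

Now we go to the two transition states and read them bond by bond. By bond order is meant the Wiberg bond order in the IAO basis, at B3LYP-D3(BJ)/def2-SVP. The varied group stands on C5. We ask of C5-C6 how far it has come, then the same of N3-C7, and then how evenly the two move. Setting the two members side by side, the two members are about the same in the mean share of their change in bond order that the two forming bonds have made, the share of its change in bond order that C5-C6 has made, the share of its change in bond order that N3-C7 has made and the synchronicity, all at the transition state. As for position, the transition state is early in both members.

Now we go on to the end of the step, where the ring is closed in both members. There, the reaction energy in electronic energy between the separate, relaxed molecules of the two sides at ωB97M-V/def2-TZVP//B3LYP-D3(BJ)/def2-SVP in the gas phase for the phenyl member, -53.4 kcal/mol, is higher than that for the methyl member, -59.4 kcal/mol. We close by returning to the barriers on the geometries, where the barrier in electronic energy above the separated molecules at B3LYP-D3(BJ)/def2-SVP in the gas phase for the phenyl member, 13.5 kcal/mol, is higher than that for the methyl member, 11.6 kcal/mol.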